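Notes to self on the closure of `C=[C:3]=[N:1]/[CH:7]=[CH:4]/N` to `C=[C:3]1[N:1]=[CH:7][CH:4]1N`. On seeing the structures, the forecaster thought of a four-electron ring closure of a heterodiene. It reasoned that such a step should be costly, since a small ring has to be built and a cumulated plus a conjugated double bond would be traded for one imine inside the ring. The forecaster argued that the termini would have to twist before C4 could reach C3.

The forecaster reasoned that the substituents should ease things. The amino group on C4 was mistakenly thought to push electron density onto that carbon, so that C4 should act as the attacking end; an enamine nitrogen in fact pushes density onto the far carbon, here C7. The forecaster pictured the central ketenimine carbon C3 as the receiving end, since the nitrogen and the outer methylene carbon could both take up charge. It reasoned that this push-pull character should bring the barrier below that of an unpolarised closure of the same kind, and it expected the cost to stay considerable all the same.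

For the geometry, the forecaster assumed a forming bond of the length it thought typical of a four-membered closure. It expected a late transition state, since a product-like shape with rotated termini should be needed to bring the two carbons into reach.

What the drawings say, for reference: C4-C3 forms and closes a four-membered ring, C7-C4 drops to a single bond, C7-N1 rises to a double bond, and N1-C3 drops to a single bond. The methylene group stays outside the ring on C3, and the amino group stays on C4. At the saddle point the reacting atoms form a ring of four atoms, and the path runs in one stage.

Start with the geometry of the new bond. The optimised saddle point has a C4-C3 distance of 2.08 Å at the transition state, against a C4-C3 distance of 1.55 Å at the product end of the path. The blind forecast of 2.05 Å for C4-C3 at the transition state came out 0.03 Å too short, which counts as a hit.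

Next the energy, with the convention stated once: energies are given in electronic energy at ωB97M-V/def2-TZVP//B3LYP-D3(BJ)/def2-SVP in the gas phase, unless something else is named, and a barrier is counted from the minimum at the reactant end of the path. Across the three methods, the barrier in electronic energy above the minimum at the reactant end of the path in the gas phase, always with the saddle point and the minima on both sides as optimised at B3LYP-D3(BJ)/def2-SVP, comes to 34.9 kcal/mol at B3LYP-D3(BJ)/def2-SVP, 34.3 kcal/mol at M06-2X/def2-TZVP and 32.0 kcal/mol at ωB97M-V/def2-TZVP. The blind forecast of 30.0 kcal/mol for the barrier in electronic energy above the minimum at the reactant end of the path at ωB97M-V/def2-TZVP//B3LYP-D3(BJ)/def2-SVP in the gas phase came out 2.0 kcal/mol too low, which counts as a hit. The calculation also finds a reaction energy in electronic energy between the minima at the two ends of the path at ωB97M-V/def2-TZVP//B3LYP-D3(BJ)/def2-SVP in the gas phase that comes to 2.7 kcal/mol.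

Then the electronic side, where the charges are IAO charges and the bond orders are of Wiberg's kind, in the IAO basis, at B3LYP-D3(BJ)/def2-SVP. The ring bonds at the saddle point show a C4-C3 bond order of 0.45 at the transition state, a C7-C4 bond order of 1.27 and a C7-N1 bond order of 1.49. The remaining ring bond has an N1-C3 bond order of 1.43. For the new bond, C4-C3 has made 44% of its change in bond order. On where the saddle point sits along the path, the blind forecast that the transition state would be late does not hold: this is a central transition state.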